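`CS[CH:1]=[C:7]=O.CC(C)[CH:8]=[O:2]>>CS[C@@H:1]1[C:7](=O)[O:2][C@H:8]1C(C)C`

`O=[C:7]=[CH:1]F.CC(C)[CH:8]=[O:2]>>CC(C)[C@H:8]1[C@H:1](F)[C:7](=O)[O:2]1`

One class holds both reactions shown: taken from left to right as drawn, either one is a [2+2] cycloaddition of a ketene with a carbonyl compound to a beta-lactone.

The same aldehyde stands on the left-hand side of both reactions, its carbonyl carbon C8 double-bonded to O2 and carrying an isopropyl group. Beside it, the methylthio member and the fluoro member each have a ketene, in which C1 is double-bonded to C7 and C7 to an oxygen of its own. On the right-hand side of each reaction stands one molecule, a beta-lactone with a four-membered ring. That ring runs through C1, C7, O2 and C8. Two bonds are new on this side: C1-C8 forms between the ketene's end carbon and the aldehyde's carbonyl carbon, and C7-O2 forms between the ketene's central carbon and the aldehyde's oxygen. Two bonds are drawn double on the left-hand side: C1-C7 drops to a single bond, and C8-O2 drops to a single bond. The one group changed is the substituent on C1: a methylthio group, bound through sulfur, in the methylthio member, and a fluorine atom in the fluoro member. It sits on an atom whose bonds change, on each side: on the ketene's end carbon C1 on the left, and on the ring carbon C1 on the right.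

Reaction energies are ranked with their signs, the more negative being the lower, and not ranked at 1.0 kcal/mol or less apart; the structures of reactants and products were optimised once, at B3LYP-D3(BJ)/def2-SVP, and both levels use them; the reaction energies compared are electronic ones, for the gas phase; both reaction energies are defined alike: the difference between the separate, relaxed molecules of the two sides, with the left-hand side subtracted.

Taken at B3LYP-D3(BJ)/def2-SVP, the reaction energy is -32.2 kcal/mol in the methylthio member's case and -44.5 kcal/mol in the fluoro member's; the two differ by 12.3 kcal/mol, with the fluoro member the lower.

The methylthio member's reaction energy at B3LYP-D3(BJ)/def2-TZVP amounts to -26.3 kcal/mol, the fluoro member's to -39.1 kcal/mol: the fluoro member is lower in reaction energy by 12.8 kcal/mol.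

The fluoro member's reaction energy less the methylthio member's equals the energy of an exchange on paper, in which the fluoro member's reaction runs forwards and the methylthio member's backwards.

As the level changes, the methylthio member's reaction energy shifts by +5.9 kcal/mol, the fluoro member's by +5.4 kcal/mol: the difference goes from -12.3 kcal/mol to -12.8 kcal/mol, a change of 0.5 kcal/mol.

In this class, where 461 pairs of 357 reactions are counted, this change of level shifts a reaction energy by 6.2 kcal/mol and the difference within a pair by 0.4 kcal/mol, median sizes; in eight pairs out of ten the difference changes by at most 1.1 kcal/mol; ranking is possible at B3LYP-D3(BJ)/def2-SVP for 393 pairs: at B3LYP-D3(BJ)/def2-TZVP the ranking comes out the same in 382, opposite in none, too close to call in 11; that count includes this pair.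

On a further pair from this class, the difference at B3LYP-D3(BJ)/def2-SVP is kept as the estimate at B3LYP-D3(BJ)/def2-TZVP, with 1.1 kcal/mol either way covering eight cases out of ten; in 382 of the 393 ranked pairs the lower member stays the same; for a single reaction energy the median shift is 6.2 kcal/mol, two times the difference's 0.4 kcal/mol or more; whether either level is right in itself, these counts do not say.

Held against that rule, this pair's difference changes by 0.5 kcal/mol, within the rule's 1.1 kcal/mol; and the fluoro member keeps the lower reaction energy from B3LYP-D3(BJ)/def2-SVP to B3LYP-D3(BJ)/def2-TZVP.

How often such an estimate holds was counted on some computed cases of the class; for further cases it may hold less often.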